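Exam question: trace the step `CC[N+:5](=[CH2:3])[O-:7].CC[N:1]=[C:2]=S>>CC[N:5]1[CH2:3][N:1](CC)[C:2](=S)[O:7]1` from the reactant end to the product end, and say which bonds change, where the transition state lies and in what order the bonds move.

The ring of atoms in which the bonds change has five members: C3, N5, O7, C2 and N1. Three of them come from `[CH2:3]=[N+:5]([O-:7])CC`, where the methylene carbon C3 is double-bonded to N5, N5 carries an ethyl group and a formal positive charge, and O7 carries a formal negative charge. The other two come from `CC[N:1]=[C:2]=S`, where N1 carries an ethyl group and is double-bonded to C2, and C2 is in turn double-bonded to sulfur. Two bonds form, so the ring closes: C3-N1 joins the methylene carbon to the nitrogen of the second molecule, and O7-C2 joins the oxygen to the carbon that bears sulfur. C3-N5 drops to a single bond, and so does N1-C2. In the drawn product `CC[N:5]1[CH2:3][N:1](CC)[C:2](=S)[O:7]1`, both formal charges are gone and C2 still carries its double bond to sulfur. The ethyl groups stay on N5 and N1.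

As drawn, from left to right, this step is a 1,3-dipolar cycloaddition of a nitrone to an isothiocyanate. This way round at the carbon-nitrogen double bond is one of several ways in which these two partners could add: at either double bond of the isothiocyanate group, and either way round at each; calculation alone does not settle which way such partners take in an experiment.

The structures name the bonds; what remains open is how they change along the path. From here the account runs on energies and on the two new bonds. Unless the sentence names something else, read every energy as electronic energy at B3LYP-D3(BJ)/def2-SVP in the gas phase and every barrier as measured from the complex of the two partners. Bond orders are Wiberg bond orders in the IAO basis.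

The atoms to watch along the path are C3 and N1 on one side and O7 and C2 on the other: the point at 25% of the stretch of the path in which the bonds change has an electronic energy at B3LYP-D3(BJ)/def2-SVP in the gas phase of 16.7 kcal/mol above the complex of the two partners, with 2.66 Å for C3-N1 (bond order 0.06), 2.03 Å for O7-C2 (0.25).

Where does the transition state lie? The transition state comes at 48% of the stretch of the path in which the bonds change. At the saddle point the calculation finds a 20.3 kcal/mol barrier above the complex of the two partners, in electronic energy at B3LYP-D3(BJ)/def2-SVP in the gas phase. Beside it stands a 17.2 kcal/mol barrier above the complex of the two partners, in electronic energy at ωB97M-V/def2-TZVP//B3LYP-D3(BJ)/def2-SVP in the gas phase.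

How far have the two new bonds come there, taken on their bond orders? The two forming bonds have made 38% of their change in bond order at the transition state, on average: by that measure (under 40% early, over 60% late) it is early; where it lies on the way, in per cent of the stretch, is another measure. Which of them has come further at that place? O7-C2 is further along than C3-N1 at the transition state.

Do C3-N1 and O7-C2 change together or one after the other? Along the path O7-C2 changes before C3-N1. O7-C2 has made half of its change by 43% of the stretch of the path in which the bonds change, and C3-N1 has made half of its change by 71% of that stretch. Along the path the bonds change in one stage.

Turn back to C3-N1 and O7-C2: the point at 99% of the stretch of the path in which the bonds change has an electronic energy at B3LYP-D3(BJ)/def2-SVP in the gas phase of 9.8 kcal/mol below the complex of the two partners, with 1.57 Å for C3-N1 (bond order 0.90), 1.37 Å for O7-C2 (1.03). The path goes on beyond the point at 99% of that stretch: the energy there is still 9.7 kcal/mol above the minimum at the product end of the path. For the whole step the calculation gives a reaction energy that comes to -19.5 kcal/mol between the minima at the two ends of the path, in electronic energy at B3LYP-D3(BJ)/def2-SVP in the gas phase.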